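In `N#CC[C:5]#[N+:6][N-:4][CH:3]=[CH2:2]>>N#CC[C:5]1=[N:6][N:4]=[CH:3][CH2:2]1`, a cyanomethyl group sits on C5, which is triply bonded to N6, and a vinyl group sits on N4, with C2 as its methylene end. C3 bears one hydrogen and C2 bears two. The cyano group of the side chain is drawn alike on both sides.

The step drawn here, read from left to right, is a 1,5-electrocyclisation of an N-vinyl nitrile imine.

The bond orders are of Wiberg's kind, in the IAO basis and the charges are IAO charges.

C5-C2 forms and closes the ring. The product is drawn with a five-membered ring. N4-C3 rises to a double bond, and C3-C2 drops to a single bond. C5-N6 is drawn triple on the left and double on the right, while N4-N6 is drawn single on both sides. These drawings leave several questions open. How far apart are C5 and C2 at the saddle point? How far has the new bond come there, and where do the bonds around the ring stand? Do the two ends of the new bond change in charge on the way?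

The optimised saddle point has a single imaginary frequency of 449i cm-1, with C5-C2 measuring 2.40 Å at the transition state. The finished ring has C5-C2 measuring 1.50 Å at the product end of the path. In bond order, the new link shows a bond order of 0.33 for C5-C2 at the transition state, and C5-C2 stands at 25% of its change in bond order. Along the former vinyl unit, the same structure shows a bond order of 1.35 for N4-C3 and a bond order of 1.57 for C3-C2. The two bonds at N6 show a bond order of 2.02 for C5-N6 and a bond order of 1.37 for N4-N6.

For the ends of the new bond, the calculation places a charge of -0.04 e on C5 at the reactant end of the path and a charge of -0.33 e on C2. These two atoms carry a charge of 0.04 e on C5 at the transition state and a charge of -0.34 e on C2.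

This is an early transition state. The path runs in one stage.

How high is the climb, and where does the step end? Energies are given in free energy (harmonic, 1 M) at B3LYP-D3(BJ)/def2-SVP in the gas phase, unless something else is named, and a barrier is counted from the minimum at the reactant end of the path. The calculation gives a barrier of 17.6 kcal/mol in free energy (harmonic, 1 M) above the minimum at the reactant end of the path at B3LYP-D3(BJ)/def2-SVP in the gas phase. The step ends with a reaction energy in free energy (harmonic, 1 M) between the minima at the two ends of the path at B3LYP-D3(BJ)/def2-SVP in the gas phase that comes to -38.2 kcal/mol. With the geometries unchanged, a better level, ωB97M-V/def2-TZVP, gives this step a reaction energy of -50.6 kcal/mol in free energy. On the same geometries ωB97M-V/def2-TZVP puts this step's barrier 4.1 kcal/mol lower than B3LYP-D3(BJ)/def2-SVP does, though there ωB97M-V is not clearly the better level.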